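Bonds to make in `[CH:4]#[N+:6][CH2-:1].C/[CH:7]=[CH:2]/C=O>>C[C@@H:7]1[CH:4]=[N:6][CH2:1][C@H:2]1C=O`: C4-C7 and C1-C2.

The step drawn here, read from left to right, is a 1,3-dipolar cycloaddition of a nitrile ylide to an alkene.

Left side, two molecules. The nitrile ylide `[CH:4]#[N+:6][CH2-:1]` is a three-atom chain C4, N6, C1. C4 is a terminal carbon with one hydrogen, triple-bonded to N6, and N6 carries the formal positive charge. C1 is a methylene end with the formal negative charge. The alkene `C/[CH:7]=[CH:2]/C=O` is drawn trans about C7-C2, with a methyl group on C7 and an aldehyde group on C2.

Right side, one neutral molecule: `C[C@@H:7]1[CH:4]=[N:6][CH2:1][C@H:2]1C=O`, a five-membered ring of C7, C4, N6, C1 and C2. C7-C2 drops to a single bond. The carbon-nitrogen triple bond of the ylide is a carbon-nitrogen double bond in the ring. No pair of atoms bonded on the left stands apart on the right. Note for later: C7 and C2 are stereocentres in the product, each drawn with a defined configuration.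

The level is B3LYP-D3(BJ)/def2-SVP in the gas phase, for geometries and harmonic frequencies too; throughout this class two molecules become one; both reaction energies are differences between the separate, relaxed molecules of the two sides, product side less reactant side. In electronic energy the reaction energy is -64.9 kcal/mol, with zero-point energy -58.6 kcal/mol: this step's correction comes to +6.3 kcal/mol. Joining two molecules into one turns part of their free motion into vibrations; each vibration holds zero-point energy even at absolute zero, and the product side carries more of that energy. Leaving the class aside and counting all 22,029 computed steps in which two molecules become one, none larger than 28 non-hydrogen atoms, the correction has a median of +4.5 kcal/mol, and four in five lie between +3.4 kcal/mol and +5.6 kcal/mol; a step of an unknown class can go by this: add 4.5 kcal/mol to its electronic reaction energy, give or take 1.1 kcal/mol. That margin comes from the classes counted, most of them cycloadditions, and holds less often outside them. +6.1 kcal/mol is the median correction of 262 counted steps of this one class; four in five of them lie from +5.6 kcal/mol to +6.6 kcal/mol; this step lies inside that range. The reaction energy with zero-point energy of a further step of this class is estimated by its electronic reaction energy plus 6.1 kcal/mol, the margin being 0.5 kcal/mol, that range's farthest reach from its median; a margin here is on the correction alone, not on the reaction energy's own accuracy. Worked on this step, the rule by the count of molecules gives -60.4 kcal/mol; computed: -58.6 kcal/mol; 1.8 kcal/mol apart, outside the count's margin of 1.1 kcal/mol. With the class known, -64.9 kcal/mol plus 6.1 kcal/mol comes to -58.8 kcal/mol, which leaves 0.2 kcal/mol to the computed -58.6 kcal/mol, inside the class's margin of 0.5 kcal/mol; on this step the class's rule is the closer of the two.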